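What sits on the reacting atoms, as drawn? The reaction is `Nc1c(-c2nc(-c3cccs3)no2)nnn1-c1ccc(OC[C:4]#[CH:5])cc1.COc1ccc([N:3]=[N+:9]=[N-:1])cc1>>COc1ccc(-[n:3]2[c:4](COc3ccc(-n4nnc(-c5nc(-c6cccs6)no5)c4N)cc3)[cH:5][n:1][n:9]2)cc1`. On the left, C5 bears a hydrogen and is joined to C4 by a triple bond. C4 carries a methylene group, and that group is tied through oxygen to an aryl ring. In the azide, N3 bears the anisyl ring with its methoxy group, N9 is the middle nitrogen and N1 is the terminal one. This is a cycloaddition of an azide to a terminal alkyne that gives the 1,5-triazole. Which bonds have to form? Two bonds form, C5-N1 and C4-N3. The product carries a five-membered triazole ring. In that ring C4 keeps its methylene arm and N3 keeps the anisyl ring, so these two groups sit on neighbouring ring atoms.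

What should the structures lead one to expect? The forecaster had the drawings, the changing bonds, the method and what was asked, but no number. The forecaster reasoned that N1 would carry much of the azide's nucleophilic character (a mistake, as the nucleophilic end of an azide is the substituted nitrogen, here N3) and that C5 would bear only hydrogen, so the C5-N1 bond should be the shorter of the two at the transition state. It reasoned that C4-N3 would join two substituted atoms, so this bond should be the longer one. The forecaster expected contact between the methylene arm and the anisyl ring to widen that distance further. The forecaster expected the main cost to lie in bending both partners out of their linear shapes. The forecaster thought that the large partners would associate well and that this would add to the barrier.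

Both energies and geometries were obtained with OrbMol v2, which is a neural network potential. The potential approximates ωB97M-V with def2-TZVPD. Geometries and energies both carry a correction from a small network taught on like steps at the potential's target DFT level. Gas-phase electronic energy is meant, measured from the complex of the two partners.

How far apart are the reacting atoms at the transition state? The optimised structure shows C5-N1 at 2.10 Å and C4-N3 at 2.15 Å at the saddle. The forecast of 2.02 Å for C5-N1 was 0.08 Å too short. On the second distance, the guess of 2.30 Å for C4-N3 proved 0.15 Å too long. For comparison, the product shows C5-N1 of length 1.36 Å in the path's last minimum and a C4-N3 distance of 1.36 Å at the product end of the path.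

Distances need a second check. The charges and the Wiberg bond orders are those of GFN2-xTB. How much bonding stands between the reacting atoms? The saddle point has a C5-N1 bond order of 0.30 at the saddle point and a C4-N3 bond order of 0.23. And what remains in the partners' own multiple bonds? There the calculation yields a C5-C4 bond order of 2.58 and an N9-N1 bond order of 2.07.

Only now can the height be asked about. This step has a 25.1 kcal/mol barrier. The blind forecast of 24.0 kcal/mol for the barrier ended up 1.1 kcal/mol too low. Where does the step finish? It closes with a -64.2 kcal/mol reaction energy from start to end of the path. The start is one located arrangement of the partners, in one conformer, which need not be the lowest.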